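`CC(C)[C:9]#[N+:3][O-:4].CO[C:7]#[CH:6]>>CO[c:7]1[o:4][n:3][c:9](C(C)C)[cH:6]1`

`CC(C)[C:9]#[N+:3][O-:4].Cl[C:7]#[CH:6]>>CC(C)[c:9]1[n:3][o:4][c:7](Cl)[cH:6]1`

As drawn, from left to right, either reaction is a 1,3-dipolar cycloaddition of a nitrile oxide to an alkyne.

The methoxy member and the chloro member share one nitrile oxide: C9 bears an isopropyl group and is triple-bonded to N3, which carries a formal positive charge, and N3 is bonded to O4, which carries a formal negative charge. The partner in each is a terminal alkyne, in which C6 bears a hydrogen and is triple-bonded to C7. Two new bonds form in each reaction: C9-C6 links the nitrile oxide carbon to the alkyne carbon bearing the hydrogen, and O4-C7 links the oxygen to the other alkyne carbon. The C9-N3 and C6-C7 triple bonds drop to double bonds in the drawn products, and no formal charges remain. The one group that is changed stands on C7, an atom that gains a bond: a methoxy group, attached through its oxygen, in the methoxy member, and a chlorine atom in the chloro member. Each product is a five-membered isoxazole ring, running C7, O4, N3, C9, C6, with the isopropyl group on C9 and a hydrogen on C6.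

The energies in both media rest on the geometries optimised in the gas phase; electronic energy and the level B3LYP-D3(BJ)/def2-SVP apply to every barrier here; gaps of 1.0 kcal/mol or less are left uncalled; a barrier means, for both members, the height above the separated molecules. The barriers in the gas phase are 7.8 kcal/mol for the methoxy member and 11.2 kcal/mol for the chloro member, a gap of 3.4 kcal/mol with the methoxy member as the lower. The methoxy member comes to a barrier of 10.3 kcal/mol in a conductor-like polarizable continuum model of acetonitrile, the chloro member to one of 12.3 kcal/mol; the gap is 2.0 kcal/mol, and the lower barrier is the methoxy member's. With the change of medium the methoxy member's barrier moves by +2.5 kcal/mol and the chloro member's by +1.1 kcal/mol; the gap, the chloro member's barrier less the methoxy member's, goes from +3.4 kcal/mol to +2.0 kcal/mol: a move of 1.4 kcal/mol. With 342 pairs of 234 reactions of this class counted, barriers move by 2.0 kcal/mol in the median, gaps by 0.3 kcal/mol, each taken without its sign; in eight of ten pairs the gap moves by 0.9 kcal/mol at most; of the 180 pairs with a called gap in the gas phase the order is the same in the conductor-like model of acetonitrile for 152, the other way round for none and too close to call for 28; this pair is among those counted. Turning to a further pair of the class, carry the gap over from the gas phase to the conductor-like model of acetonitrile unchanged and allow 0.9 kcal/mol, which covers eight cases of ten; the barriers themselves move at least twice as far: 2.0 kcal/mol in the median against 0.3 kcal/mol; none of these numbers says how accurate the continuum model is. The gap of this pair moves by 1.4 kcal/mol, which lies beyond the 0.9 kcal/mol that covers eight cases of ten; and the order stands: the lower barrier is the methoxy member's in the gas phase and in the conductor-like model of acetonitrile.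

How often such an estimate holds was counted on some computed cases of the class; for further cases it may hold less often.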